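`N#C[C:4]1(C#N)[CH2:5][N:9]1c1cccc(C(F)(F)F)c1`

Two cyano groups sit on C4 of `N#C[C:4]1(C#N)[CH2:5][N:9]1c1cccc(C(F)(F)F)c1`, C5 next to it is a plain methylene, and N9 carries a phenyl ring with a trifluoromethyl group in the meta position. The step as drawn is `N#C[C:4]1(C#N)[CH2:5][N:9]1c1cccc(C(F)(F)F)c1>>N#C[C-:4](C#N)[N+:9](c1cccc(C(F)(F)F)c1)=[CH2:5]`. The step drawn here, read from left to right, is a ring opening of an aziridine to an azomethine ylide.

The reactant holds a three-membered ring of two carbons and one nitrogen, and all three ring bonds are drawn single. C4 has four bonds and no hydrogen: one to C5, one to N9 and one to each cyano carbon. C5 holds two hydrogens and is joined to C4 and N9. N9 has three single bonds, to C4, to C5 and to a carbon of the phenyl ring. One ring carbon lies between that carbon and the carbon bearing the trifluoromethyl group. The reactant as drawn has no formal charges.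

Of the three ring bonds, C4-C5 breaks, and the three-membered ring is gone with it. N9-C5 rises to a double bond, and C5 is now a terminal methylene on nitrogen. N9 now bears a formal positive charge and C4 a formal negative charge, with both cyano groups still on it. The link between C4 and N9 stays a single bond as drawn. The phenyl ring, the trifluoromethyl group and the carbon-nitrogen triple bonds of the cyano groups are drawn alike on both sides, and no hydrogen changes place. Reactant and product are isomers, one molecule on each side of the arrow.

Both barriers are electronic energies in the gas phase, counted from the reactant at its lowest located minimum, on geometries from B3LYP-D3(BJ)/def2-SVP. From B3LYP-D3(BJ)/def2-SVP to B3LYP-D3(BJ)/def2-TZVP this step's barrier goes from 24.9 kcal/mol to 25.5 kcal/mol: by +0.6 kcal/mol. The 57 steps of its class computed alike show +0.6 kcal/mol in the median for that change, eight of ten between 0.0 kcal/mol and +0.6 kcal/mol: this step lies at the upper edge of that span. A next step of this class computed alike: its barrier at B3LYP-D3(BJ)/def2-SVP plus the class's median, give or take 0.6 kcal/mol, is what to expect at B3LYP-D3(BJ)/def2-TZVP: it held in eight of ten or more of these steps. For this step the sum is 25.5 kcal/mol and the barrier at B3LYP-D3(BJ)/def2-TZVP 25.5 kcal/mol: 0.0 kcal/mol apart, within the allowance. On the same geometries the more reliable ωB97M-V/def2-TZVP gives this step a barrier of 33.1 kcal/mol.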